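The methylthio member: `CS[C:5]1=[C:6](C)[C@:1]2(F)[C:11](=O)[O:2][C@H:3]1[CH:7]=[CH:10]2>>O=[C:11]=[O:2].CS[c:5]1[cH:3][cH:7][cH:10][c:1](F)[c:6]1C`

The methoxy member: `CO[C:5]1=[C:6](C)[C@@:1]2(F)[C:11](=O)[O:2][C@@H:3]1[CH:7]=[CH:10]2>>O=[C:11]=[O:2].CO[c:5]1[cH:3][cH:7][cH:10][c:1](F)[c:6]1C`

The two reactions shown share their class: either one, taken from left to right as drawn, is a retro-Diels-Alder loss of carbon dioxide from the bicyclic adduct of a 2-pyrone and an alkyne.

Both the methylthio member and the methoxy member have one molecule on the left-hand side: a bicycle in which the six-membered carbon ring C1, C6, C5, C3, C7, C10 is bridged from C1 to C3 by a lactone unit containing C11 and O2. Both have two molecules on the right-hand side: carbon dioxide, which holds C11 and O2, and a benzene ring made of the six ring carbons, with fluorine on C1 and a methyl group on C6.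

Two bonds break, C1-C11 and C3-O2. No pair of atoms unbonded on the left-hand side is bonded on the right-hand side. O2-C11 rises to a double bond in carbon dioxide. C1-C6, C1-C10, C3-C5 and C3-C7, drawn single on the left-hand side, gain double-bond character, and C5-C6 and C7-C10, drawn double there, become bonds of the benzene ring.

The one group changed is that on C5: a methylthio group, bound through sulfur, in the methylthio member, and a methoxy group, bound through oxygen, in the methoxy member. It stands on C5 on both sides, next to C3 and two bonds from C1, with C6 between. On the right-hand side, C5 lies between C3 and C6 in the benzene ring.

The reaction energies compared are electronic ones, for the gas phase; the structures of reactants and products were optimised once, at B3LYP-D3(BJ)/def2-SVP, and both levels use them; reaction energies are ranked with their signs, the more negative being the lower, and not ranked at 1.0 kcal/mol or less apart; both reaction energies are defined alike: the difference between the separate, relaxed molecules of the two sides, with the left-hand side subtracted.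

The methylthio member has a reaction energy of -48.4 kcal/mol at B3LYP-D3(BJ)/def2-SVP, the methoxy member one of -53.8 kcal/mol, so that the methoxy member lies 5.4 kcal/mol lower.

The reaction energies at B3LYP-D3(BJ)/def2-TZVP are -53.5 kcal/mol (the methylthio member) and -58.6 kcal/mol (the methoxy member); the two differ by 5.1 kcal/mol, with the methoxy member the lower.

The difference, the methoxy member's reaction energy less the methylthio member's, is itself a reaction energy: that of a formal exchange, the methoxy member's reaction run forwards and the methylthio member's run backwards.

Between B3LYP-D3(BJ)/def2-SVP and B3LYP-D3(BJ)/def2-TZVP the shifts in reaction energy are -5.1 kcal/mol for the methylthio member, -4.8 kcal/mol for the methoxy member; with its sign, the difference is -5.4 kcal/mol before and -5.1 kcal/mol after the change, 0.3 kcal/mol apart.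

For this class the count runs over 329 pairs, which draw on 247 reactions: a pair's difference changes by a median of 0.3 kcal/mol, against 5.4 kcal/mol for a reaction energy alone, both as sizes; in eight pairs out of ten the change is 0.5 kcal/mol or less; ranking is possible at B3LYP-D3(BJ)/def2-SVP for 250 pairs: at B3LYP-D3(BJ)/def2-TZVP the ranking comes out the same in 231, opposite in none, too close to call in 19; this pair was itself counted for the class.

If a further pair from the class is to be judged, no correction is applied: the difference at B3LYP-D3(BJ)/def2-SVP is taken over at B3LYP-D3(BJ)/def2-TZVP, and eight times out of ten that misses by 0.5 kcal/mol or less; of the 250 ranked pairs the ranking survives in 231; a difference changes by 0.3 kcal/mol in the median, a reaction energy on its own shifts by 5.4 kcal/mol: at least twice as much; the counts compare one setting with the other and give no verdict on either level.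

The rule, applied to this pair, misses by 0.3 kcal/mol, within the 0.5 kcal/mol allowed; at B3LYP-D3(BJ)/def2-SVP as at B3LYP-D3(BJ)/def2-TZVP, the lower reaction energy belongs to the methoxy member.

How often such an estimate holds was counted on some computed cases of the class; for further cases it may hold less often.

On the same geometries the more reliable ωB97M-V/def2-TZVP gives reaction energies of -44.4 kcal/mol for the methylthio member and -49.7 kcal/mol for the methoxy member.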